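The forecaster could see the two drawn structures, the list of bonds that change, the level and the medium; no number of the calculation was available to it. The reactant is `[H]/[C-:6]=[N+:8]1/N(O)C[C:4]1=C`, a four-membered ring that holds N8, a second nitrogen bearing a hydroxyl group, a methylene carbon and C4. C4 carries an exocyclic methylene group. N8 has a formal positive charge and a double bond to C6, which stands outside the ring, bears one hydrogen and has a formal negative charge. The product is `C=[C:4]1CN(O)[N:8]=[CH:6]1`, a five-membered ring in which C6 is a ring member. Between the two drawings C4-C6 forms and C4-N8 breaks, and the three reacting atoms make a three-membered ring at the transition state.

The forecaster reasoned that C6 would behave like a carbene carbon next to nitrogen. It reasoned that the electrons of the migrating bond would flow into an empty orbital on C6, while the lone pair on C6 would build the new double bond to N8. Such a shift was expected to meet little hindrance. The forecaster argued that opening the four-membered ring to a five-membered one should help the cleavage of the ring bond. The forecaster judged that C4 should be a good migrating atom, able to bridge the two neighbours with its p orbital. The forecaster assumed a large release of energy in exchanging a charged small ring for a neutral conjugated one. From these points the forecaster concluded that the barrier would be low and the transition state early. The breaking bond was expected to be only somewhat stretched, and the new contact was expected to be still long.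

The geometry comes next. The calculation gives C4-C6 at 1.86 Å and C4-N8 at 1.59 Å at the transition state. For the electronic description, charges are IAO charges and bond orders are Wiberg bond orders in the IAO basis, at B3LYP-D3(BJ)/def2-SVP on the data set's geometries. The saddle point shows C4-C6 with a bond order of 0.40 at the transition state and C4-N8 with a bond order of 0.73. On how far each bond has come: C4-C6 has made 33% of its change in bond order, and C4-N8 has made 26% of its change in bond order. The calculation also gives a synchronicity of 0.89 at the transition state. The three atoms of the small ring carry a charge of -0.23 e on C6 at the transition state, a charge of 0.12 e on C4 and a charge of -0.14 e on N8.

The energies need a convention: unless something else is named, an energy here is an electronic energy at B3LYP-D3/TZVP in the gas phase, and a barrier is counted from the reactant as the data set optimised it on its own. The energies are the RGD1 data set's own, at B3LYP-D3/TZVP; the set assigned the saddle point to this reaction with a trained classifier and reports no path followed from it at a DFT level; bond orders and charges are ours, at B3LYP-D3(BJ)/def2-SVP on the data set's geometries. The calculation gives a 47.1 kcal/mol barrier in electronic energy at B3LYP-D3/TZVP in the gas phase (above the reactant as the data set optimised it on its own). For the two sides it gives a reaction energy of -59.7 kcal/mol in electronic energy at B3LYP-D3/TZVP in the gas phase (between the molecules of the two sides, each as the data set optimised it on its own). The back reaction has a reverse barrier of 106.9 kcal/mol in electronic energy at B3LYP-D3/TZVP in the gas phase (above the product as the data set optimised it on its own).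

The verdicts are taken item by item. On the height of the barrier: the blind forecast of 9.0 kcal/mol for the barrier in electronic energy at B3LYP-D3/TZVP in the gas phase (above the reactant as the data set optimised it on its own) came out 38.1 kcal/mol too low. On the position of the saddle point: the blind forecast that the transition state would be early holds: the saddle point is early. On the forming bond: the blind forecast of 2.15 Å for C4-C6 at the transition state came out 0.29 Å too long. On the breaking bond: the forecast of 1.75 Å for C4-N8 came out 0.16 Å too long.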